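Which bonds have to be made and broken in `C=CC[N+:4](=[CH2:2])[O-:8].CO/[CH:6]=[CH:1]/C>>C=CC[N:4]1[CH2:2][C@H:1](C)[C@@H:6](OC)[O:8]1`? C2-C1 and O8-C6 are the two bonds that form, each joining one partner to the other. No bond breaks outright as drawn. C2-N4 drops to a single bond, and so does C1-C6. N4-O8 is drawn single on both sides.

What does each partner bring to these bonds? One partner, `C=CC[N+:4](=[CH2:2])[O-:8]`, is a nitrone. Its N4 carries the allyl chain, a double bond to the methylene carbon C2 and a single bond to O8, with a formal positive charge on N4 and a formal negative charge on O8. C2, N4 and O8 make up the three-atom unit that reacts. The other partner, `C/[CH:1]=[CH:6]/OC`, is an enol ether whose reacting double bond is C1-C6. C6 bears the methoxy group and C1 bears the methyl group, and these two groups stand trans across the double bond as drawn.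

Which atom meets which? The drawn product settles this. The methylene end C2 is bonded to C1, the carbon with the methyl group, and O8 is bonded to C6, the carbon with the methoxy group.

What does the product look like? `C=CC[N:4]1[CH2:2][C@H:1](C)[C@@H:6](OC)[O:8]1` holds a five-membered ring that runs N4, C2, C1, C6, O8 and back to N4. The formal charges are gone, and N4 is a neutral nitrogen with three single bonds. C1 and C6 are drawn as stereocentres. C6 is bonded to two oxygens, O8 and the methoxy oxygen. The allyl chain on N4 comes through with its terminal double bond intact.

What lies between the partners and this ring? C2-C1 and O8-C6 form in the same step, over one saddle point. At that saddle point the reacting atoms form a ring of five atoms, C2, C1, C6, O8 and N4, and the shape of the transition state is exo. Endo and exo go by the alkene's methyl group here, and not by its ether group.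

Energies are electronic, at B3LYP-D3(BJ)/def2-SVP; the barrier is counted from the complex of the two partners; each number in a solvent rests on single points at the gas-phase geometries and is set against the gas phase; 0.5 kcal/mol or less counts as about the same. The calculation finds a barrier of 13.7 kcal/mol in the gas phase for this step. The conductor-like model raises the barrier by 1.0 kcal/mol in acetonitrile and raises it by 0.5 kcal/mol in toluene: the second counts as about the same as in the gas phase. SMD raises the barrier by 0.8 kcal/mol in acetonitrile and raises it by 0.4 kcal/mol in toluene: the second counts as about the same as in the gas phase. The conductor-like model and SMD lie within 0.5 kcal/mol of each other in the barrier, for each solvent.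

Charges are IAO charges. The labelled atoms are C2, N4 and O8 of the nitrone and C1 and C6 of the enol ether; at them C2-C1 and O8-C6 form and C2-N4 and C1-C6 drop to single bonds, with N4-O8 drawn single throughout. At the transition state the labelled atoms bear 0.19 e less charge, signs aside, than at the reactant end of the path. Of every 100 steps computed alike whose labelled atoms bear over 0.10 e less charge, signs aside, at the transition state, acetonitrile in the conductor-like model lowers the barrier in 31, leaves it about the same in 36 and raises it in 33: this step is one of the 33 with the higher barrier; in SMD acetonitrile raises this step's barrier.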